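How high is the barrier of the step `C[CH2:8][OH:9].CC(C)[N:2]=[CH2:5]>>C[CH:8]=[O:9].CC(C)[NH:2][CH3:5]`, and how far does that number differ from one level of theory to the next?

The bonds to be made are H8-C5 and H9-N2, and the bonds to be broken are H8-C8 and O9-H9. In the alcohol `C[CH2:8][OH:9]`, C8 bears H8 and a methyl group, and O9 bears H9. In the imine `[CH2:5]=[N:2]C(C)C`, C5 is the methylene end of the double bond and N2 carries the isopropyl group. H8 passes from C8 to C5, and H9 passes from O9 to N2. C8-O9 gains double-bond character and C5-N2 drops to a single bond, which leaves `CC=O` and `CNC(C)C`. As drawn, from left to right, this step is an uncatalysed transfer of two hydrogens from an alcohol to an imine.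

The saddle point and the minima on both sides were optimised at B3LYP-D3(BJ)/def2-SVP in the gas phase, and every other level named below is a single point on those structures. Three questions are open. How high is the barrier at the geometry's own level, and what is the reaction energy there? How far do these values shift when another basis set is used with the functional of that level? How far do they shift at the levels with another functional?

Unless the sentence names something else, read every energy as electronic energy at B3LYP-D3(BJ)/def2-SVP in the gas phase and every barrier as measured from the separated molecules. For the saddle point of this step, the calculation finds a barrier of 17.3 kcal/mol at B3LYP-D3(BJ)/def2-SVP in the gas phase, in electronic energy, above the separated molecules. The step as a whole comes with a -9.2 kcal/mol reaction energy at B3LYP-D3(BJ)/def2-SVP in the gas phase, in electronic energy, between the separate, relaxed molecules of the two sides. Each shift below starts from this barrier.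

Now the basis set. The next level keeps the functional of the geometry's level and uses another basis set. What does the saddle point cost here? On the same geometries, the calculation yields a barrier of 19.6 kcal/mol at B3LYP-D3(BJ)/6-31G(d)//B3LYP-D3(BJ)/def2-SVP in the gas phase, in electronic energy, above the separated molecules. From B3LYP-D3(BJ)/def2-SVP to B3LYP-D3(BJ)/6-31G(d)//B3LYP-D3(BJ)/def2-SVP the barrier, counted from the separated molecules, rises by 2.3 kcal/mol; both barriers are in electronic energy in the gas phase. On those geometries the whole step comes with a -9.5 kcal/mol reaction energy at B3LYP-D3(BJ)/6-31G(d)//B3LYP-D3(BJ)/def2-SVP in the gas phase, in electronic energy, between the separate, relaxed molecules of the two sides.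

Next comes another functional on the basis set of the geometry's level. The same saddle point now stands at a barrier of 15.9 kcal/mol at PBE0-D3(BJ)/def2-SVP//B3LYP-D3(BJ)/def2-SVP in the gas phase, in electronic energy, above the separated molecules. From B3LYP-D3(BJ)/def2-SVP to PBE0-D3(BJ)/def2-SVP//B3LYP-D3(BJ)/def2-SVP the barrier, counted from the separated molecules, falls by 1.4 kcal/mol; both barriers are in electronic energy in the gas phase. The two sides of the step are then separated by a -9.8 kcal/mol reaction energy at PBE0-D3(BJ)/def2-SVP//B3LYP-D3(BJ)/def2-SVP in the gas phase, in electronic energy, between the separate, relaxed molecules of the two sides.

The remaining level differs from the geometry's level in both functional and basis set. How high is the saddle point there? The computed value is a barrier of 26.4 kcal/mol at ωB97X-D/def2-TZVP//B3LYP-D3(BJ)/def2-SVP in the gas phase, in electronic energy, above the separated molecules. From B3LYP-D3(BJ)/def2-SVP to ωB97X-D/def2-TZVP//B3LYP-D3(BJ)/def2-SVP the barrier, counted from the separated molecules, rises by 9.1 kcal/mol; both barriers are in electronic energy in the gas phase. The step as a whole closes with a -9.0 kcal/mol reaction energy at ωB97X-D/def2-TZVP//B3LYP-D3(BJ)/def2-SVP in the gas phase, in electronic energy, between the separate, relaxed molecules of the two sides.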